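Question: what does the step drawn here do at its reacting atoms, and how does it stand within its class?

In `CC(=O)C[C@:7]1([N:4](C)C)[N:3]=[N:5]1>>CC(=O)C[C:7][N:4](C)C.[N:3]#[N:5]`, the reacting carbon C7 carries two groups outside its ring: a dimethylamino group, joined through N4, and a methylene group that leads on to the carbonyl carbon of an acetyl group. C7 bears no hydrogen. Its remaining two neighbours are N3 and N5, and neither of these nitrogens bears a substituent. As drawn, from left to right, this step is a loss of dinitrogen from a diazirine to a carbene.

The reactant is one neutral molecule whose three-membered ring consists of C7, N3 and N5, with N3-N5 drawn as a double bond. The right-hand side has two neutral molecules. One is dinitrogen, made up of N3 and N5, with N3-N5 drawn as a triple bond. The other is the carbene, in which C7 is bonded to N4 and to the methylene carbon, two neighbours where the reactant has four. The product side holds no bond between atoms that are unbonded in the reactant. C7-N3 breaks and C7-N5 breaks, and with these two bonds the ring is gone.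

Reaction energies are differences between the separate, relaxed molecules of the two sides; both levels are run on one set of geometries, from B3LYP-D3(BJ)/def2-SVP; the comparison is of electronic energies in the gas phase. This step's reaction energy is -20.5 kcal/mol at B3LYP/def2-SVP and -16.0 kcal/mol at B3LYP-D3(BJ)/def2-SVP; the shift is +4.5 kcal/mol. For this class (107 counted steps), the shift has its median at +3.3 kcal/mol; +2.5 kcal/mol to +4.5 kcal/mol holds eight of ten; among those counted, this step lies at the upper end of that span. For a further step in this class, the class's rule gives its reaction energy at B3LYP-D3(BJ)/def2-SVP as the one at B3LYP/def2-SVP plus 3.3 kcal/mol, usually to within 1.2 kcal/mol, that span's farthest reach from its median; that margin is on the change of level alone. On this step: -20.5 kcal/mol plus 3.3 kcal/mol gives -17.2 kcal/mol, where B3LYP-D3(BJ)/def2-SVP gives -16.0 kcal/mol, 1.2 kcal/mol away, inside the margin.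

How often such an estimate holds was counted on some computed cases of the class; for further cases it may hold less often.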